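How does `COC(OC)[C:4]1=[CH:1][CH2:5][C:8](=[O:7])[CH2:2]1` lose carbon monoxide to give the diene `C=CC(=C)C(OC)OC`, and how high is the climb?

Let us begin with what the drawing tells us. The reactant is a five-membered ring with one carbon-carbon double bond and one carbonyl group. The carbonyl carbon is C8, and its oxygen is O7. On either side of C8 sits a methylene carbon, C5 on one side and C2 on the other. C5 is joined to C1, which carries one hydrogen, and C2 is joined to C4. C1 and C4 are the two ends of the ring double bond. C4 also carries the dimethoxymethyl group, a carbon with two methoxy groups and one hydrogen. So the two methylene carbons have different neighbours: C2 sits beside the carbon that bears this group, while C5 sits beside C1.

Now compare the two sides of the reaction. C5-C8 and C2-C8 break, and C8 leaves with O7 as carbon monoxide, `[C-]#[O+]`. What remains is a chain of four carbons: C2, C4, C1 and C5. In this chain C5-C1 rises to a double bond, C4-C2 rises to a double bond, and C1-C4 drops to a single bond; in the departing carbon monoxide, C8-O7 rises to a triple bond. No pair of atoms that was apart becomes bonded, and the dimethoxymethyl group stays on C4.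

The forecaster reasoned that both bonds to C8 would have to stretch before the diene could begin to form. It judged the extrusion demanding. The forecaster thought that the group on C4 would break the symmetry between the two bonds. It reasoned that C2 would accommodate partial radical or cationic character slightly better than C5, which is probably mistaken, since allylic resonance spreads such character onto the substituted C4 from C5 and not from C2. It concluded that C2-C8 should run ahead of C5-C8. The forecaster judged the reaction modestly endothermic in electronic energy, and it expected a central transition state. It reasoned that the two cleavages would be coupled through a single saddle, and it concluded that the path should run in one stage.

So four questions wait for the calculation: how high is the climb, in what sequence do the bonds move, where does the top lie, and what shape does the path have?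

Some ground rules come next. The level is B3LYP-D3(BJ)/def2-SVP in the gas phase and the energies are given in electronic energy, unless something else is named; a barrier is counted from the minimum at the reactant end of the path. As for the bonds, by bond order is meant the Wiberg bond order in the IAO basis, by charge the IAO charge.

The two bonds to C8 are the place to look, and at 27% of the stretch of the path in which the bonds change the electronic energy at B3LYP-D3(BJ)/def2-SVP in the gas phase is 39.6 kcal/mol above the minimum at the reactant end of the path, with C5-C8 at 1.88 Å (bond order 0.72), C2-C8 at 1.82 Å (0.76). Stay with the same two bonds and go on to the top of the pass. The transition state comes at 52% of the stretch of the path in which the bonds change, and there at 52% of the stretch of the path in which the bonds change the electronic energy at B3LYP-D3(BJ)/def2-SVP in the gas phase is 53.4 kcal/mol above the minimum at the reactant end of the path, with C5-C8 at 2.16 Å (bond order 0.39), C2-C8 at 2.11 Å (0.42).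

This saddle point defines a barrier in electronic energy above the minimum at the reactant end of the path at B3LYP-D3(BJ)/def2-SVP in the gas phase that comes to 53.4 kcal/mol. Beside it stands a barrier in electronic energy above the minimum at the reactant end of the path at ωB97M-V/def2-TZVP//B3LYP-D3(BJ)/def2-SVP in the gas phase that comes to 56.2 kcal/mol. On the height of the pass, the blind forecast of 47.0 kcal/mol for the barrier in electronic energy above the minimum at the reactant end of the path at B3LYP-D3(BJ)/def2-SVP in the gas phase lies 6.4 kcal/mol under the calculated value. The blind forecast that the transition state would be central holds: judged by how far the bond changes have come, the transition state is central.

Now compare the two bonds over the whole stretch. C5-C8 reaches half of its change at 46% of the stretch of the path in which the bonds change, and C2-C8 reaches half of its change at 48% of that stretch. At the transition state, C5-C8 and C2-C8 are about equally far along. Concerning the sequence, the blind forecast that C2-C8 would change before C5-C8 along the path does not hold: along the path C5-C8 and C2-C8 change together.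

One question remains, the shape of the profile. For the profile as a whole, the forecast that the path would run in one stage holds: the path runs in one stage.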